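The reactant `c1ccc(C/[CH:8]=[CH:6]/[CH2:9][O:2][CH:4]=[CH2:1])cc1` is an open chain. O2 carries a vinyl group on one side, made of C4 and the methylene end C1, and an allylic methylene, C9, on the other. C9 is joined to C6, and C6 is doubly bonded to C8 with trans geometry. C8 bears a benzyl group, a methylene that links it to the phenyl ring. In the product `c1ccc(C[C@H:8]([CH2:1][CH:4]=[O:2])[CH:6]=[CH2:9])cc1` the atom C8 is a stereocentre, O2 belongs to an aldehyde, and C9 is the end of a terminal vinyl group. Two bonds carry the skeletal change. C1-C8 forms. O2-C9 breaks. Along with them C4-O2 rises to a double bond, and C9-C6 rises to a double bond as well. C1-C4 drops to a single bond, and so does C6-C8. At the transition state the reacting atoms form a ring of six atoms, and its shape is a boat.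

From the structures one would expect a single pericyclic shift. The forecaster reasoned that cleavage and bond formation are coupled through the cyclic array, so that neither should finish while the other has yet to start. It reasoned that the carbon-oxygen bond is the weaker of the two, and it expected that bond to stretch while the new carbon-carbon bond is still long. The forecaster judged the benzyl group to be a plain alkyl substituent that would give no strong electronic push. It thought that a boat would cost more than a chair, and it guessed the height of the barrier from that. The forecaster pictured a saddle point roughly midway along the bond changes.

Two conventions come before the numbers. For the energies, unless something else is named, an energy here is an electronic energy at B3LYP-D3(BJ)/def2-SVP in the gas phase, and a barrier is counted from the minimum at the reactant end of the path. For the bonds, bond orders are Wiberg bond orders in the IAO basis and charges are IAO charges.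

The path is now followed from the reactant end. The place to look on the way up is the pair of ring contacts, O2-C9 and C1-C8: at 23% of the stretch of the path in which the bonds change the electronic energy at B3LYP-D3(BJ)/def2-SVP in the gas phase is 27.2 kcal/mol above the minimum at the reactant end of the path, with C1-C8 at 2.59 Å (bond order 0.11), O2-C9 at 1.78 Å (0.63). Where does the saddle point lie on this stretch? In the calculation the transition state comes at 42% of the stretch of the path in which the bonds change. There at the transition state, O2-C9 is further along than C1-C8. The top of the path corresponds to a barrier of 31.2 kcal/mol in electronic energy above the minimum at the reactant end of the path at B3LYP-D3(BJ)/def2-SVP in the gas phase. A single-point energy on the same geometry yields a barrier of 37.3 kcal/mol in electronic energy above the minimum at the reactant end of the path at ωB97M-V/def2-TZVP//B3LYP-D3(BJ)/def2-SVP in the gas phase. On the height, the blind forecast of 33.0 kcal/mol for the barrier in electronic energy above the minimum at the reactant end of the path at B3LYP-D3(BJ)/def2-SVP in the gas phase was 1.8 kcal/mol too high, which counts as a hit. As to the place of the saddle point, the blind forecast that the transition state would be central holds: judged by how far the bond changes have come, the transition state is central.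

How are the two bond changes spread over the stretch? For the bond to oxygen, O2-C9 reaches half of its change at 35% of the stretch of the path in which the bonds change. For the carbon-carbon bond, C1-C8 reaches half of its change at 58% of that stretch. The sequence: the blind forecast that O2-C9 would change before C1-C8 along the path holds: along the path C1-C8 lags behind O2-C9. The forecast that the path would run in one stage holds: along the path the bonds change in one stage.

What remains is the product end, where the same two contacts are inspected once again: at 97% of the stretch of the path in which the bonds change the electronic energy at B3LYP-D3(BJ)/def2-SVP in the gas phase is 5.8 kcal/mol above the minimum at the reactant end of the path, with C1-C8 at 1.74 Å (bond order 0.88), O2-C9 at 2.48 Å (0.03).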